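`C[C:8]1=[C:1]([NH2:3])[CH2:4]CC1=O`

An amino group, with its nitrogen N3, sits on C1 and a methyl group sits on C8; the carbonyl carbon of a ketone is bonded to C8, and a methylene carbon, C4, is bonded to C1. The step as drawn is `C[C:8]1=[C:1]([NH2:3])[CH2:4]CC1=O>>C[C:8]1([C-:1]=[NH2+:3])C(=O)C[CH2:4]1`.

A class means here the same pattern of bonds that form, break or change their order, between the same elements; its members are steps of two public data sets, computed anew.

What is the reactant? It is a cyclopentenone, a five-membered carbon ring with a ketone and one ring double bond. That double bond joins C1 and C8, and C4 is linked onward to an unlabelled methylene carbon that closes the ring to the carbonyl carbon. The drawn reactant carries no formal charge.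

Which bonds change? C4-C1 breaks and C4-C8 forms, in the same step: the methylene carbon C4 passes from C1 to C8. C1-C8 drops to a single bond, and C1-N3 rises to a double bond.

What shape do the reacting atoms take at the saddle point? Three of the four labelled atoms, C1, C4 and C8, form a ring there, and N3 lies outside that ring, so the changing bond C1-N3 lies outside it as well.

What is new in the product? It is a cyclobutanone, a four-membered carbon ring that keeps the ketone. C8 is now a ring carbon bearing the methyl group, C4, the carbonyl carbon and C1. C1 stands outside the ring, bonded to C8 and N3 alone, and bears a formal negative charge; N3 bears two hydrogens and a formal positive charge.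

Both barriers are electronic energies in the gas phase, counted from the minimum at the reactant end of the path, on geometries from B3LYP-D3(BJ)/def2-SVP.

This step's barrier is 91.8 kcal/mol at B3LYP/def2-SVP and 91.8 kcal/mol at B3LYP-D3(BJ)/def2-SVP: it moves by 0.0 kcal/mol. Of its class 116 steps are computed alike: for them that move has a median of -0.1 kcal/mol, and eight of ten lie between -0.6 kcal/mol and +0.3 kcal/mol: this step lies inside that span. The class's median move, -0.1 kcal/mol, is small: what counts on a next step of this class computed alike is the allowance: the barrier at B3LYP/def2-SVP with the median added came within 0.5 kcal/mol of the barrier at B3LYP-D3(BJ)/def2-SVP in eight of ten or more of these steps. On this step itself 91.8 kcal/mol with the median added gives 91.7 kcal/mol, 0.1 kcal/mol from the 91.8 kcal/mol at B3LYP-D3(BJ)/def2-SVP: within that allowance; with nothing added the two barriers lie 0.0 kcal/mol apart; this step is itself among the 116 steps counted.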